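What is the barrier of this step, when one saddle point can be quoted as several different numbers?

Let us start from the drawing: `COc1ccc([C:4]2=[CH:8][C@@H:6](C)[C:7](=[O:5])[CH2:3]2)cc1>>COc1ccc([C:4](/[CH:8]=[CH:6]\C)=[CH2:3])cc1.[C-:7]#[O+:5]`. The ring has five atoms. C7 carries the carbonyl oxygen O5 and stands between C6, which bears a methyl group, and the methylene carbon C3. C4 bears the para-methoxyphenyl group and is doubly bonded to C8. C6-C7 and C3-C7 break, and C7 leaves with O5 as carbon monoxide. C4-C3 rises to a double bond, C6-C8 rises to a double bond, and C8-C4 drops to a single bond.

The step drawn here, read from left to right, is a cheletropic loss of carbon monoxide from a cyclic ketone to a diene.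

The forecaster reasoned that C3-C7 and C6-C7 would break in one concerted motion. It expected this loss to be hard, since those sigma bonds would be strong. The forecaster argued that the aryl group on C4 should ease the step a little. The methyl group on C6 should help as well. For the overall energy, the forecaster reasoned that two strong sigma bonds would be traded for the triple bond of carbon monoxide and one new pi bond. It expected that trade to end mildly uphill.

Before any number, we fix the ground rules. The level is ωB97M-V/def2-TZVP//B3LYP-D3(BJ)/def2-SVP in the gas phase and the energies are given in electronic energy, unless something else is named; a barrier is counted from the reactant at its lowest located minimum. Under that convention the step has a barrier in electronic energy above the reactant at its lowest located minimum at ωB97M-V/def2-TZVP//B3LYP-D3(BJ)/def2-SVP in the gas phase that comes to 60.7 kcal/mol. The blind forecast of 47.0 kcal/mol for the barrier in electronic energy above the reactant at its lowest located minimum at ωB97M-V/def2-TZVP//B3LYP-D3(BJ)/def2-SVP in the gas phase came out 13.7 kcal/mol too low.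

Now take the ladder rung by rung, starting from that bare electronic energy. The first rung is a barrier in electronic energy with zero-point energy above the reactant at its lowest located minimum at ωB97M-V/def2-TZVP//B3LYP-D3(BJ)/def2-SVP in the gas phase that comes to 58.1 kcal/mol. Its neighbour is a barrier in enthalpy above the reactant at its lowest located minimum at ωB97M-V/def2-TZVP//B3LYP-D3(BJ)/def2-SVP in the gas phase that comes to 58.5 kcal/mol. Next comes a barrier in free energy (harmonic, 1 atm) above the reactant at its lowest located minimum at ωB97M-V/def2-TZVP//B3LYP-D3(BJ)/def2-SVP in the gas phase that comes to 57.9 kcal/mol. The treatment of the low modes is a further choice. That choice brings a barrier in free energy (low modes after Grimme, 1 atm) above the reactant at its lowest located minimum at ωB97M-V/def2-TZVP//B3LYP-D3(BJ)/def2-SVP in the gas phase that comes to 57.8 kcal/mol. The standard state fixes the reference concentration or pressure at which a dissolved species is counted in a free energy. Changing it gives a barrier in free energy (harmonic, 1 M) above the reactant at its lowest located minimum at ωB97M-V/def2-TZVP//B3LYP-D3(BJ)/def2-SVP in the gas phase that comes to 57.9 kcal/mol. Its counterpart is a barrier in free energy (low modes after Grimme, 1 M) above the reactant at its lowest located minimum at ωB97M-V/def2-TZVP//B3LYP-D3(BJ)/def2-SVP in the gas phase that comes to 57.8 kcal/mol.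

Now keep the geometries and change the method. With the saddle point and the minima on both sides kept as optimised at B3LYP-D3(BJ)/def2-SVP, the barrier in electronic energy above the reactant at its lowest located minimum in the gas phase comes to 58.1 kcal/mol at B3LYP-D3(BJ)/def2-SVP, 60.0 kcal/mol at M06-2X/6-31G(d), 58.6 kcal/mol at M06-2X/def2-TZVP, 65.5 kcal/mol at PBE0-D3(BJ)/def2-SVP and 60.7 kcal/mol at ωB97M-V/def2-TZVP. Each shift can also be taken against the method that made the geometries. First, going from B3LYP-D3(BJ)/def2-SVP to M06-2X/6-31G(d)//B3LYP-D3(BJ)/def2-SVP, in electronic energy in the gas phase, raises the barrier, counted from the reactant at its lowest located minimum, by 1.9 kcal/mol. Then, going from B3LYP-D3(BJ)/def2-SVP to M06-2X/def2-TZVP//B3LYP-D3(BJ)/def2-SVP, in electronic energy in the gas phase, moves the barrier, counted from the reactant at its lowest located minimum, by 0.5 kcal/mol, which counts as about the same. Last, going from B3LYP-D3(BJ)/def2-SVP to PBE0-D3(BJ)/def2-SVP//B3LYP-D3(BJ)/def2-SVP, in electronic energy in the gas phase, raises the barrier, counted from the reactant at its lowest located minimum, by 7.4 kcal/mol.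

Where does the step lead? The calculation finds a 27.2 kcal/mol reaction energy in electronic energy between the minima at the two ends of the path at ωB97M-V/def2-TZVP//B3LYP-D3(BJ)/def2-SVP in the gas phase. Beside it stands a 32.1 kcal/mol reaction energy in electronic energy between the minima at the two ends of the path at B3LYP-D3(BJ)/def2-SVP in the gas phase. A third figure is a 27.7 kcal/mol reaction energy in electronic energy between the separate, relaxed molecules of the two sides at ωB97M-V/def2-TZVP//B3LYP-D3(BJ)/def2-SVP in the gas phase. Concerning the reaction energy, the blind forecast of 5.0 kcal/mol for the reaction energy in electronic energy between the separate, relaxed molecules of the two sides at ωB97M-V/def2-TZVP//B3LYP-D3(BJ)/def2-SVP in the gas phase came out 22.7 kcal/mol too low.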